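The step is drawn as `COC(=O)[C@@]1(SC)C[C@@H:2]2[C:1](=O)[O:8][C@H:6]1[CH:9]=[CH:3]2>>O=[C:1]=[O:8].COC(=O)[C@@]1(SC)C[CH:2]=[CH:3][CH:9]=[CH:6]1`. As drawn, from left to right, this step is a retro-Diels-Alder loss of carbon dioxide from the bicyclic adduct of a 2-pyrone and an alkene. In the reactant `COC(=O)[C@@]1(SC)C[C@H:2]2[CH:3]=[CH:9][C@@H:6]1[O:8][C:1]2=O`, C2 and C6 are the two bridgeheads, each with one hydrogen. C2 is bonded to C1, the carbonyl carbon of a lactone, and C6 to O8, the ring oxygen of that lactone; C1 and O8 are bonded to each other and form one two-atom bridge. C3 and C9, joined by a double bond, form a second bridge, with C3 on C2 and C9 on C6. The third bridge is a methylene group on C2 and, on C6, a ring carbon bearing a methyl ester group and a methylthio group. Each of the three rings of the bicycle has six members. Two bonds break: C2-C1, a carbon-carbon bond, and C6-O8, a carbon-oxygen bond. C1 leaves with O8 and the carbonyl oxygen as carbon dioxide, `O=[C:1]=[O:8]`, and O8-C1 rises to a double bond. C2-C3 rises to a double bond, C9-C6 rises to a double bond, and C3-C9 drops to a single bond. The other product, `COC(=O)[C@]1(SC)[CH:6]=[CH:9][CH:3]=[CH:2]C1`, is a six-membered carbocycle whose double bonds C2-C3 and C9-C6 are linked by C3-C9. C2 and C6, stereocentres in the reactant, are alkene carbons in this product. A barrier is counted from the reactant at its lowest located minimum; the barriers told here are electronic energies, all at B3LYP-D3(BJ)/def2-SVP; the structures are the gas-phase ones throughout, and a solvent model is laid on them in single-point calculations. This step's barrier stands at 33.2 kcal/mol in a conductor-like polarizable continuum model of acetonitrile and at 33.6 kcal/mol in the SMD (solvation model based on density) continuum model of acetonitrile, a shift of +0.4 kcal/mol with the change of model. Taking the 400 counted steps of the class together, this change of model moves the barrier by +0.3 kcal/mol in the median; +0.1 kcal/mol to +0.4 kcal/mol covers eight of ten steps; this step, itself counted, lies at the upper edge of that span. For a further step that belongs to this class, to get the barrier in the SMD model of acetonitrile, add 0.3 kcal/mol to the one in the conductor-like model of acetonitrile; the margin that goes with the estimate is 0.2 kcal/mol (so far does the span reach from its median); the margin speaks of the shift alone and leaves open whether either model is right; the margin of this class is larger than half of its median shift (0.2 kcal/mol against 0.3 kcal/mol): in eight of ten counted steps the barrier shifts the same way, by +0.1 kcal/mol at one end and +0.4 kcal/mol at the other. Carried out on this step, the rule gives 33.2 kcal/mol plus 0.3 kcal/mol, that is 33.5 kcal/mol; computed in the SMD model of acetonitrile, the barrier is 33.6 kcal/mol; the two lie 0.1 kcal/mol apart, inside the margin; without the 0.3 kcal/mol of the rule the gap is 0.4 kcal/mol. On the same geometries the more reliable ωB97M-V/def2-TZVP puts this step's gas-phase barrier 7.2 kcal/mol higher than B3LYP-D3(BJ)/def2-SVP does.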